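The question: work through the step `FC(CO[C@@](C1[C@@H](c2ccc(N(C)C)cc2)c2c(NC=1N)[nH]nc2C)([O-:4])[NH2+:9]CCC)(F)F.c1[nH:6][c:3](ccc1)=[O:1]>>C(C(F)(F)F)O[C@]([OH:4])(C1[C@@H](c2ccc(N(C)C)cc2)c2c(NC=1N)[nH]nc2C)[NH:9]CCC.[n:6]1cccc[c:3]1[OH:1]` from its structures to its barrier. Which atom is H6 nearest at the transition state, which atom is H9 nearest, and how high does the barrier lie?

The change drawn is a proton relay by way of 2-pyridone which converts a zwitterionic tetrahedral adduct into the neutral form.

Take the structures first. In the substrate, N9 carries the propyl group, H9, a second hydrogen and a formal positive charge, and O4 carries a formal negative charge. Both sit on one tetrahedral carbon, which also bears the trifluoroethoxy group and a carbon of the fused ring system. In the pyridone, a six-membered ring, N6 carries H6 and its neighbour C3 carries O1 as a carbonyl oxygen. In the products, O4 carries the former H6, N9 is neutral, O1 carries the former H9, and N6 bears no hydrogen. Two bonds form, O4-H6 and H9-O1, and two break, N9-H9 and N6-H6. O1-C3 falls to a single bond.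

Two hydrogens change partners between the same two molecules in one elementary step. Does H6 sit on N6 or on O4 at the transition state? Does H9 sit on N9 or on O1?

The reactant has N9-H9 of length 1.04 Å at the path's start and N6-H6 at 1.05 Å at the path's reactant end. The saddle point has an O4-H6 length of 1.16 Å and H9-O1 at 1.53 Å and N9-H9 at 1.09 Å and N6-H6 at 1.34 Å in the transition state. The product has O4-H6 measuring 0.99 Å in the path's last minimum and H9-O1 at 1.00 Å at the end of the path.

What do the bond orders say of the same saddle point? Here GFN2-xTB provided the Wiberg bond orders. Around H6 the transition state has O4-H6 with a bond order of 0.49 at the transition state and N6-H6 with a bond order of 0.37. Around H9 it has N9-H9 with a bond order of 0.72 and H9-O1 with a bond order of 0.16. On the pyridone ring it has O1-C3 with a bond order of 1.40.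

How high is the barrier, and where does the energy of the step come out? For the energies, barriers count from the reactant-side minimum, as gas-phase electronic energy, save where noted; at the reactant end the molecules lie together as a single complex. A neural network potential named OrbMol v2 supplied both geometries and energies. The computation shows a barrier that comes to 4.5 kcal/mol for this step. The balance of the step is a reaction energy of -2.6 kcal/mol between the minima at either end, with the products together as one complex. The path was traced from a single starting conformer. The potential mimics ωB97M-V in def2-TZVPD. To agree with DFT on similar steps, the energy of the saddle point was lowered by three tenths of a kcal/mol.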